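Bonds to make, reading `O=C1CC/[N+:5](=[CH:8]\C2CC2)[N-:3]1.C[N:1]=[CH2:9]>>C[N:1]1[C@H:8](C2CC2)[N:5]2CCC(=O)[N:3]2[CH2:9]1`: C8-N1 and N3-C9, two new bonds. Nothing breaks outright as drawn. C8-N5 drops to a single bond, and N1-C9 drops to a single bond.

As drawn, from left to right, this step is a 1,3-dipolar cycloaddition of an azomethine imine to an imine.

Reading the left partner: N5 carries the positive formal charge and N3 the negative one. Both nitrogens sit in a five-membered ring, with a carbonyl carbon on N3 and two methylene carbons linking that carbon to N5. C8 stands outside the ring, double-bonded to N5, and carries a cyclopropyl group and one hydrogen. N5 is the dipole's middle atom, with C8 and N3 as its ends. The right partner is small: a methyl group on N1, and C9 as a methylene end. Each end of the dipole takes one atom of the imine, C8 pairing with N1 and N3 with C9. The product has a new five-membered ring, N1, C8, N5, N3 and C9, sharing N3 and N5 with the old ring.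

The saddle point for this step is exo. It was optimised, with the minima on both sides, at B3LYP-D3(BJ)/def2-SVP in the gas phase. Every other level here is a single point on those structures. What barrier does the geometry's own level give? How far does the number differ at each of the other levels? And what happens to the reaction energy?

Unless something else is named, barriers are counted from the separated molecules and given in electronic energy, in the gas phase, at B3LYP-D3(BJ)/def2-SVP.

Shifts come before barriers, one functional after another. From B3LYP-D3(BJ)/def2-SVP to M06-2X/def2-TZVP//B3LYP-D3(BJ)/def2-SVP the barrier, counted from the separated molecules, rises by 4.1 kcal/mol; both barriers are in electronic energy in the gas phase. Next in line, from B3LYP-D3(BJ)/def2-SVP to PBE0-D3(BJ)/def2-TZVP//B3LYP-D3(BJ)/def2-SVP the barrier, counted from the separated molecules, rises by 2.0 kcal/mol; both barriers are in electronic energy in the gas phase. For the third level, from B3LYP-D3(BJ)/def2-SVP to ωB97X-D/def2-TZVP//B3LYP-D3(BJ)/def2-SVP the barrier, counted from the separated molecules, rises by 5.0 kcal/mol; both barriers are in electronic energy in the gas phase.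

Now the barriers themselves, in that order, with the geometry's own level in front. The calculation gives a 5.0 kcal/mol barrier at B3LYP-D3(BJ)/def2-SVP in the gas phase, in electronic energy, above the separated molecules. The first single point yields a 9.1 kcal/mol barrier at M06-2X/def2-TZVP//B3LYP-D3(BJ)/def2-SVP in the gas phase, in electronic energy, above the separated molecules. The second comes out with a 7.0 kcal/mol barrier at PBE0-D3(BJ)/def2-TZVP//B3LYP-D3(BJ)/def2-SVP in the gas phase, in electronic energy, above the separated molecules. The third returns a 10.0 kcal/mol barrier at ωB97X-D/def2-TZVP//B3LYP-D3(BJ)/def2-SVP in the gas phase, in electronic energy, above the separated molecules.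

Now the reaction energies, in the same order. The geometry's own level has a reaction energy of -33.5 kcal/mol at B3LYP-D3(BJ)/def2-SVP in the gas phase, in electronic energy, between the separate, relaxed molecules of the two sides. The first single point yields a reaction energy of -33.4 kcal/mol at M06-2X/def2-TZVP//B3LYP-D3(BJ)/def2-SVP in the gas phase, in electronic energy, between the separate, relaxed molecules of the two sides. The second comes out with a reaction energy of -33.7 kcal/mol at PBE0-D3(BJ)/def2-TZVP//B3LYP-D3(BJ)/def2-SVP in the gas phase, in electronic energy, between the separate, relaxed molecules of the two sides. The third returns a reaction energy of -33.2 kcal/mol at ωB97X-D/def2-TZVP//B3LYP-D3(BJ)/def2-SVP in the gas phase, in electronic energy, between the separate, relaxed molecules of the two sides.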